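Take the step as drawn: `N#Cc1ccc(-c2cn[c:1]([N:5]=[N+:2]=[N-:8])[n:6]c2)cc1>>N#Cc1ccc(-c2cn[c:1]3[n:5][n:2][n:8][n:6]3c2)cc1`. C1 is a carbon of the pyrimidine ring, and it carries the azide group through N5. N6 is a ring nitrogen bonded to C1, and the other ring nitrogen is bonded to C1 as well. The ring carbon opposite C1 bears a phenyl ring with a cyano group at its para position. The azide chain runs N5, N2, N8, with a formal plus charge on N2 and a formal minus charge on N8. What has to change? The new bond N6-N8 forms, and the product as drawn carries neither charge. A five-membered ring then stands fused to the six-membered ring.

As drawn, from left to right, this step is an azide-tetrazole ring closure.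

What has to be known before any energy for this step means anything? First, where the structures come from. The saddle point and the minima on both sides were optimised at B3LYP-D3(BJ)/def2-SVP, and every other level here is a single point on those structures. Two questions stay open: how high is the saddle point, and how far does the number differ from level to level? What follows is electronic energy at B3LYP-D3(BJ)/def2-SVP in the gas phase wherever nothing else is named, with each barrier counted from the reactant at its lowest located minimum.

The climb from the azide to the saddle point comes out as a 25.3 kcal/mol barrier in electronic energy above the reactant at its lowest located minimum at B3LYP-D3(BJ)/def2-SVP in the gas phase. The step as a whole comes to a 7.2 kcal/mol reaction energy in electronic energy between the separate, relaxed molecules of the two sides at B3LYP-D3(BJ)/def2-SVP in the gas phase.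

Is that barrier a property of one basis set? The same functional on another basis set is the next check. The climb now comes out as a 22.3 kcal/mol barrier in electronic energy above the reactant at its lowest located minimum at B3LYP-D3(BJ)/6-31G(d)//B3LYP-D3(BJ)/def2-SVP in the gas phase. Going from B3LYP-D3(BJ)/def2-SVP to B3LYP-D3(BJ)/6-31G(d)//B3LYP-D3(BJ)/def2-SVP, in electronic energy in the gas phase, lowers the barrier, counted from the reactant at its lowest located minimum, by 2.9 kcal/mol. For the step as a whole, the calculation has a 3.9 kcal/mol reaction energy in electronic energy between the separate, relaxed molecules of the two sides at B3LYP-D3(BJ)/6-31G(d)//B3LYP-D3(BJ)/def2-SVP in the gas phase.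

And with a different functional on a different basis set? Here the saddle point stands at a 24.4 kcal/mol barrier in electronic energy above the reactant at its lowest located minimum at PBE0-D3(BJ)/def2-TZVP//B3LYP-D3(BJ)/def2-SVP in the gas phase. Going from B3LYP-D3(BJ)/def2-SVP to PBE0-D3(BJ)/def2-TZVP//B3LYP-D3(BJ)/def2-SVP, in electronic energy in the gas phase, moves the barrier, counted from the reactant at its lowest located minimum, by 0.9 kcal/mol, which counts as about the same. The two sides of the step are separated by a 1.7 kcal/mol reaction energy in electronic energy between the separate, relaxed molecules of the two sides at PBE0-D3(BJ)/def2-TZVP//B3LYP-D3(BJ)/def2-SVP in the gas phase.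

One level remains to be asked, again with its own functional and its own basis set. It places the saddle point at a 27.0 kcal/mol barrier in electronic energy above the reactant at its lowest located minimum at M06-2X/6-311+G(d,p)//B3LYP-D3(BJ)/def2-SVP in the gas phase. Going from B3LYP-D3(BJ)/def2-SVP to M06-2X/6-311+G(d,p)//B3LYP-D3(BJ)/def2-SVP, in electronic energy in the gas phase, raises the barrier, counted from the reactant at its lowest located minimum, by 1.7 kcal/mol. The step as a whole stands at a 3.8 kcal/mol reaction energy in electronic energy between the separate, relaxed molecules of the two sides at M06-2X/6-311+G(d,p)//B3LYP-D3(BJ)/def2-SVP in the gas phase.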